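The ring of atoms in which the bonds change is the place to begin, and the labels of `C[C:4]1=[N+:3]([O-:2])CCC1.CC[C:5]#[C:7]C>>CC[C:5]1=[C:7](C)[O:2][N:3]2CCC[C@@:4]21C` mark it. At the saddle point the reacting atoms O2, N3, C4, C5 and C7 form a ring of five. Which bonds does the drawing ask for? Two new bonds form, C4-C5 and O2-C7. C4-N3 drops to a single bond. C5-C7 is drawn triple in `CC#CCC` and double in `CCC1=C(C)ON2CCC[C@]12C`. The step drawn here, read from left to right, is a 1,3-dipolar cycloaddition of a nitrone to an alkyne.

A careful reader asks next where the structures behind any energy come from. The saddle point and the minima on both sides were optimised at B3LYP-D3(BJ)/def2-SVP, and every other level here is a single point on those geometries. Three things remain open. How high is the barrier at each level? What reaction energy does each level give? How far does each barrier stand from the one at the geometry's own level?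

Energies are given in electronic energy at B3LYP-D3(BJ)/def2-SVP in the gas phase and a barrier is counted from the separated molecules, unless something else is named. The step faces a barrier of 11.5 kcal/mol in electronic energy above the separated molecules at B3LYP-D3(BJ)/def2-SVP in the gas phase. Can one level be trusted to speak for the others? Each has to be asked in turn. On the optimised structures, a single point yields a barrier of 21.3 kcal/mol in electronic energy above the separated molecules at B3LYP/6-31G(d)//B3LYP-D3(BJ)/def2-SVP in the gas phase. The next single point yields a barrier of 13.5 kcal/mol in electronic energy above the separated molecules at M06-2X/6-31G(d)//B3LYP-D3(BJ)/def2-SVP in the gas phase. A change of basis set alone brings a barrier of 15.8 kcal/mol in electronic energy above the separated molecules at M06-2X/6-311+G(d,p)//B3LYP-D3(BJ)/def2-SVP in the gas phase. Then comes a barrier of 13.9 kcal/mol in electronic energy above the separated molecules at ωB97X-D/def2-SVP//B3LYP-D3(BJ)/def2-SVP in the gas phase. The last single point carries a barrier of 15.9 kcal/mol in electronic energy above the separated molecules at ωB97M-V/def2-TZVP//B3LYP-D3(BJ)/def2-SVP in the gas phase.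

What separates the two ends of the step? The calculation arrives at a -43.8 kcal/mol reaction energy in electronic energy between the separate, relaxed molecules of the two sides at B3LYP-D3(BJ)/def2-SVP in the gas phase. The single points on the minima yield a -35.1 kcal/mol reaction energy in electronic energy between the separate, relaxed molecules of the two sides at B3LYP/6-31G(d)//B3LYP-D3(BJ)/def2-SVP in the gas phase and a -50.4 kcal/mol reaction energy in electronic energy between the separate, relaxed molecules of the two sides at M06-2X/6-31G(d)//B3LYP-D3(BJ)/def2-SVP in the gas phase. Next stands a -44.5 kcal/mol reaction energy in electronic energy between the separate, relaxed molecules of the two sides at M06-2X/6-311+G(d,p)//B3LYP-D3(BJ)/def2-SVP in the gas phase. After it come a -49.3 kcal/mol reaction energy in electronic energy between the separate, relaxed molecules of the two sides at ωB97X-D/def2-SVP//B3LYP-D3(BJ)/def2-SVP in the gas phase and a -46.1 kcal/mol reaction energy in electronic energy between the separate, relaxed molecules of the two sides at ωB97M-V/def2-TZVP//B3LYP-D3(BJ)/def2-SVP in the gas phase.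

The distance of each barrier from the geometry's own level is the last thing to ask for, one level at a time. For the first single point, in electronic energy in the gas phase, the change from B3LYP-D3(BJ)/def2-SVP to B3LYP/6-31G(d)//B3LYP-D3(BJ)/def2-SVP raises the barrier, counted from the separated molecules, by 9.8 kcal/mol. For the second, in electronic energy in the gas phase, the change from B3LYP-D3(BJ)/def2-SVP to M06-2X/6-31G(d)//B3LYP-D3(BJ)/def2-SVP raises the barrier, counted from the separated molecules, by 2.0 kcal/mol. With the basis set changed, in electronic energy in the gas phase, the change from B3LYP-D3(BJ)/def2-SVP to M06-2X/6-311+G(d,p)//B3LYP-D3(BJ)/def2-SVP raises the barrier, counted from the separated molecules, by 4.3 kcal/mol. For the next single point, in electronic energy in the gas phase, the change from B3LYP-D3(BJ)/def2-SVP to ωB97X-D/def2-SVP//B3LYP-D3(BJ)/def2-SVP raises the barrier, counted from the separated molecules, by 2.4 kcal/mol. And for the last, in electronic energy in the gas phase, the change from B3LYP-D3(BJ)/def2-SVP to ωB97M-V/def2-TZVP//B3LYP-D3(BJ)/def2-SVP raises the barrier, counted from the separated molecules, by 4.4 kcal/mol.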